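Here is what we have on the board: `C1CCC[C@@](C#Cc2ccccc2)([C@H]1[N:2](CC1(CCCCC1)O)CCC[CH2:9][Br:8])O>>C1[CH2:9][N+:2](CC2(O)CCCCC2)(CC1)[C@@H]1[C@](C#Cc2ccccc2)(CCCC1)O.[Br-:8]`. On seeing it the forecaster thought of charge. The forecaster reasoned that two neutral centres would become an ion pair within one molecule, and that this separation would be the main cost of the barrier. In kind, the step is a displacement of bromide by an amine of the same chain, which closes a ring. Let us read the drawing slowly. N2 carries a chain of four carbons, and the terminal carbon of that chain, C9, bears Br8. Between the two sides N2-C9 forms and C9-Br8 breaks.

Now we follow the forecaster through the modifiers. The forecaster argued that closing a five-membered ring should be cheap, with only a few rotors frozen. The forecaster pictured N2 reaching C9 from the back on a nearly collinear line with some bending. The forecaster thought the groups around N2 would add somewhat to the cost. The forecaster reasoned that the two hydroxyl groups could fold toward the departing bromide and stabilise it. The forecaster assumed that a hydroxyl group might engage the nitrogen lone pair in the reactant and would have to give that contact up. The forecaster concluded that the help at the bromide would bring the barrier beneath that of the same attack with no such help.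

For the geometry, the forecaster reasoned that bromide must carry much of a full negative charge, so C9-Br8 should be stretched a good deal. The forecaster thought the help from the hydroxyl groups would limit that stretch. The forecaster expected N2-C9 to be fairly advanced at the saddle point, and it reasoned that the closing ring and the groups around N2 would keep that distance from getting shorter.

Now we turn to the calculation. Structures and energies were computed with a neural network potential named OrbMol v2. Gas-phase free energy (low modes after Grimme, 1 atm and 298 K) is meant, counted from the minimum on the reactant side, save where noted. The computation finds a 24.0 kcal/mol barrier. The blind guess of 23.0 kcal/mol for the barrier came out 1.0 kcal/mol too low. Beside the barrier we write a reaction energy of 2.3 kcal/mol between the two end minima, the products lying together as an ion pair. One initial conformer underlies the barrier.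

Next come the two changing bonds. The Wiberg bond orders were taken from GFN2-xTB. The saddle point carries an N2-C9 bond order of 0.34 at the saddle and a C9-Br8 bond order of 0.51.

We take the lengths bond by bond, beginning with the bond that forms. We write N2-C9 at 1.53 Å at the path's end. Against that the optimised structure shows N2-C9 at 2.07 Å at the saddle. The guess of 2.05 Å for N2-C9 was 0.02 Å too short.

Now the bond that breaks. We write C9-Br8 at 1.96 Å at the reactant end. Against that the computation returns a C9-Br8 length of 2.55 Å in the transition state. The guess of 2.60 Å for C9-Br8 proved 0.05 Å too long. The potential imitates ωB97M-V/def2-TZVPD. The reaction energy is uphill only because nothing solvates the ions in the gas phase: in a polar solvent such a ring closure runs downhill, to the ammonium salt.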